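In `COC(=O)O[c:2]1nc[cH:9][n:8][n:4]1.c1coc([C:3]#[CH:6])c1>>COC(=O)O[c:2]1nc[cH:9][cH:6][c:3]1-c1ccco1.[N:8]#[N:4]` the bonds to account for are C2-C3 and C9-C6, which form, and C2-N4 and N8-C9, which break. C2 carries the carbonate oxygen and stands in a six-membered ring with three nitrogen atoms. C3 carries the furan ring, and C6 is the terminal carbon of the alkyne. N4 and N8 are neighbours in the ring and leave as dinitrogen. The new ring also has six members, with C3 and C6 in the places of N4 and N8.

What has to be known about this change? First, how many saddle points does it cross? The step drawn here, read from left to right, is a Diels-Alder reaction of a triazine or pyridazine with an alkyne in which dinitrogen leaves in the same kinetic step. From the saddle point the path followed at this level leads down to the aromatic ring and dinitrogen and passes the bicyclic adduct's geometry without stopping at a minimum. That leaves the sceptic's next question: how high is the barrier, in which kind of energy, and counted from where?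

A number needs a convention. The setting, unless another is named: electronic energy, ωB97M-V/def2-TZVP//B3LYP-D3(BJ)/def2-SVP, the gas phase, with a barrier measured from the separated molecules. For this step the calculation finds a 25.7 kcal/mol barrier at ωB97M-V/def2-TZVP//B3LYP-D3(BJ)/def2-SVP in the gas phase, in electronic energy, above the separated molecules.

Is that bare figure enough? Vibrations come next, and with zero-point energy the saddle point has a 26.3 kcal/mol barrier at ωB97M-V/def2-TZVP//B3LYP-D3(BJ)/def2-SVP in the gas phase, in electronic energy with zero-point energy, above the separated molecules. Enthalpy brings a 25.8 kcal/mol barrier at ωB97M-V/def2-TZVP//B3LYP-D3(BJ)/def2-SVP in the gas phase, in enthalpy, above the separated molecules.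

The next barrier is the difference, at fixed temperature and pressure, in the thermodynamic potential between the saddle point and the state from which the count starts, and it is the quantity that governs the rate constant. With harmonic vibrations the step has a 40.5 kcal/mol barrier at ωB97M-V/def2-TZVP//B3LYP-D3(BJ)/def2-SVP in the gas phase, in free energy (harmonic, 1 atm), above the separated molecules. What does the treatment of the low modes do? After Grimme the figure becomes a 40.9 kcal/mol barrier at ωB97M-V/def2-TZVP//B3LYP-D3(BJ)/def2-SVP in the gas phase, in free energy (low modes after Grimme, 1 atm), above the separated molecules. And the standard state? The harmonic treatment at that other standard state gives a 38.6 kcal/mol barrier at ωB97M-V/def2-TZVP//B3LYP-D3(BJ)/def2-SVP in the gas phase, in free energy (harmonic, 1 M), above the separated molecules. The Grimme treatment there gives a 39.0 kcal/mol barrier at ωB97M-V/def2-TZVP//B3LYP-D3(BJ)/def2-SVP in the gas phase, in free energy (low modes after Grimme, 1 M), above the separated molecules.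

Every figure so far counts from the separated molecules. The two partners also form a complex, which is the minimum at the reactant end of the path. Counted from it, the saddle point has a 31.4 kcal/mol barrier at ωB97M-V/def2-TZVP//B3LYP-D3(BJ)/def2-SVP in the gas phase, in electronic energy, above the complex of the two partners. The free energy from the same start comes to a 34.1 kcal/mol barrier at ωB97M-V/def2-TZVP//B3LYP-D3(BJ)/def2-SVP in the gas phase, in free energy (harmonic, 1 M), above the complex of the two partners.

How far apart do the two zeros lie at the level of the geometries? Counted from the complex of the two partners the barrier in electronic energy at B3LYP-D3(BJ)/def2-SVP in the gas phase is 8.9 kcal/mol higher than counted from the separated molecules. One caution: in a basis of this size each partner borrows the other's basis functions once the two are close, which lowers the complex and the transition state by a few kcal/mol against the separated molecules (basis-set superposition).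

Where does the step lead? The path ends with a reaction energy of -99.8 kcal/mol at ωB97M-V/def2-TZVP//B3LYP-D3(BJ)/def2-SVP in the gas phase, in electronic energy, between the minima at the two ends of the path. The geometry level has a reaction energy of -95.9 kcal/mol at B3LYP-D3(BJ)/def2-SVP in the gas phase, in electronic energy, between the minima at the two ends of the path.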